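`CC(=O)O/[CH:7]=[CH:5]\[CH:1]=[CH2:6].O=C[CH:2]=[CH2:4]`

Two new bonds have to be made here: C6-C2 forms and C7-C4 forms. Nothing is broken outright. In the diene `CC(=O)O/[CH:7]=[CH:5]\[CH:1]=[CH2:6]`, C6-C1 drops to a single bond and C5-C7 drops to a single bond, while C1-C5 rises to a double bond. In the second molecule, `O=C[CH:2]=[CH2:4]`, C2-C4 drops to a single bond. C7 carries the acetoxy group and C2 carries the aldehyde group, and both are ring carbons of the product `CC(=O)O[C@H]1C=CC[C@H](C=O)C1`, a cyclohexene. At the transition state the reacting atoms form a ring of six, endo, with the diene s-cis.

As someone who wants to use this reaction, I ask how high the barrier is. Then come three questions behind it. From where is it counted? What does another level of theory make of the same geometries? What does a solvent model do to it?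

A convention comes before any energy: the level is ωB97M-V/def2-TZVP//B3LYP-D3(BJ)/def2-SVP in the gas phase and the energies are given in electronic energy, unless something else is named; a barrier is counted from the separated molecules. With that fixed, the calculation finds a barrier in electronic energy above the separated molecules at ωB97M-V/def2-TZVP//B3LYP-D3(BJ)/def2-SVP in the gas phase that comes to 19.9 kcal/mol.

Now the starting point of the count. There is a second place to begin from. For the same reaction the optimised structures give a barrier in electronic energy above the complex of the two partners at ωB97M-V/def2-TZVP//B3LYP-D3(BJ)/def2-SVP in the gas phase that comes to 20.2 kcal/mol. How far apart do the two starting points lie? As computed, counted from the complex of the two partners the barrier in electronic energy at B3LYP-D3(BJ)/def2-SVP in the gas phase is 2.5 kcal/mol higher than counted from the separated molecules. One caution: in a basis of this size each partner borrows the other's basis functions once the two are close, which lowers the complex and the transition state by a few kcal/mol against the separated molecules (basis-set superposition).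

Next, the level of theory, with every structure left as it is. In the computed series, with the saddle point and the minima on both sides kept as optimised at B3LYP-D3(BJ)/def2-SVP, the barrier in electronic energy above the separated molecules in the gas phase comes to 13.1 kcal/mol at B3LYP-D3(BJ)/def2-SVP, 19.1 kcal/mol at M06-2X/def2-TZVP, 21.2 kcal/mol at ωB97X-D/def2-TZVP and 19.9 kcal/mol at ωB97M-V/def2-TZVP. Against the geometry's own level, set against B3LYP-D3(BJ)/def2-SVP, M06-2X/def2-TZVP//B3LYP-D3(BJ)/def2-SVP raises the barrier, counted from the separated molecules, by 5.9 kcal/mol, both in electronic energy in the gas phase. For the other functional with such a shift, set against B3LYP-D3(BJ)/def2-SVP, ωB97X-D/def2-TZVP//B3LYP-D3(BJ)/def2-SVP raises the barrier, counted from the separated molecules, by 8.1 kcal/mol, both in electronic energy in the gas phase.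

The solvent models come at the end. For toluene, going from the gas phase to a conductor-like polarizable continuum model of toluene at B3LYP-D3(BJ)/def2-SVP, in electronic energy, moves the barrier, counted from the separated molecules, by 0.1 kcal/mol, which counts as about the same. For acetonitrile, going from the gas phase to a conductor-like polarizable continuum model of acetonitrile at B3LYP-D3(BJ)/def2-SVP, in electronic energy, moves the barrier, counted from the separated molecules, by 0.2 kcal/mol, which counts as about the same.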